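`CN(C)C(=O)[CH:3]=[N+:7]=[N-:8].C1CC1[C:6]#[CH:2]>>CN(C)C(=O)[C@H:3]1[N:7]=[N:8][CH:2]=[C:6]1C1CC1`

`CN(C)C(=O)[CH:3]=[N+:7]=[N-:8].COC[C:6]#[CH:2]>>COC[C:6]1=[CH:2][N:8]=[N:7][C@@H:3]1C(=O)N(C)C`

One class holds both reactions shown: taken from left to right as drawn, either one is a 1,3-dipolar cycloaddition of a diazo compound to an alkyne.

The cyclopropyl member and the methoxymethyl member share one molecule on the left-hand side: the diazo compound with C3 bonded to N7, N7 bonded to N8, and a dimethylamide group on C3. Beside it stands a terminal alkyne, with the triple bond C6-C2, a hydrogen on C2 and the varied group on C6. The right-hand side of each member is one molecule, a ring of five atoms in the order C3, N7, N8, C2, C6. Two bonds form in both reactions, C3-C6 and N8-C2, and they close this ring. C3-N7 drops to a single bond, and C6-C2, a triple bond on the left-hand side, is a double bond on the right-hand side. The formal charges on N7 and N8 are gone. No connection between two atoms is lost. The one group that is changed is the substituent on C6: a cyclopropyl group in the cyclopropyl member, bonded through a ring carbon, and a methoxymethyl group in the methoxymethyl member, bonded through its methylene carbon. On both sides this group stands directly on C6, an atom whose bonds change; on the right-hand side, C6 is the ring atom between C3 and C2.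

Only the level changes; the reaction energies stay electronic and in the gas phase; for both members the reaction energy is taken between the separate, relaxed molecules of the two sides, right-hand side less left-hand side; two reaction energies within 1.0 kcal/mol of each other are too close to call; otherwise the more negative one is named as the lower; the four numbers rest on the structures optimised at B3LYP-D3(BJ)/def2-SVP.

At M06-2X/def2-TZVP the cyclopropyl member shows a reaction energy of -45.3 kcal/mol, the methoxymethyl member one of -47.9 kcal/mol; the methoxymethyl member's reaction energy is the lower of the two, by 2.6 kcal/mol.

At ωB97M-V/def2-TZVP, -50.5 kcal/mol is computed as the reaction energy of the cyclopropyl member, -53.1 kcal/mol as that of the methoxymethyl member; the methoxymethyl member's reaction energy is the lower of the two, by 2.6 kcal/mol.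

Subtracting the cyclopropyl member's reaction energy from the methoxymethyl member's gives the energy of a formal exchange: the methoxymethyl member's reaction forwards, the cyclopropyl member's backwards.

The step from M06-2X/def2-TZVP to ωB97M-V/def2-TZVP changes the reaction energy of the cyclopropyl member by -5.2 kcal/mol and that of the methoxymethyl member by -5.2 kcal/mol: the difference stays at -2.6 kcal/mol, the same to the tenth.

Within the class (329 counted pairs from 315 reactions), one reaction energy shifts by 5.1 kcal/mol and a pair's difference by 0.4 kcal/mol (median sizes); in eight pairs out of ten the difference changes by 0.7 kcal/mol at most; for the 261 pairs that can be ranked at M06-2X/def2-TZVP, the ranking at ωB97M-V/def2-TZVP is the same in 254, reversed in none and too close to call in 7; that count includes this pair.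

Given a further pair from this class, take the difference at ωB97M-V/def2-TZVP to be its value at M06-2X/def2-TZVP: within 0.7 kcal/mol of that value eight times out of ten; the ranking is kept in 254 of 261 ranked pairs; one reaction energy alone shifts by 5.1 kcal/mol in the median, at least double the 0.4 kcal/mol of a difference; the 0.7 kcal/mol reflects how the differences scatter, not how accurate either level is.

The rule holds exactly here: the difference is the same to the tenth at both settings; the methoxymethyl member stays the lower member, at M06-2X/def2-TZVP and at ωB97M-V/def2-TZVP.

How often such an estimate holds was counted on some computed cases of the class; for further cases it may hold less often.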